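Student: In `CC(=O)[N:7]1[CH:3]=[C:6](CC(C)C)[CH2:5]1>>CC(=O)/[N:7]=[CH:3]/[C:6](CC(C)C)=[CH2:5]`, which bonds change, and what does it take to get from the left side to the right?

Tutor: Start with N7-C5, the bond that has to break; the drawing has no bond forming between atoms that start apart. Now read the two structures side by side. The reactant is a four-membered ring. In it, N7 carries the acetyl group, C6 carries the isobutyl group, C3 is joined to C6 by a double bond, and C5 is a methylene carbon. On the right the ring is open. N7-C3 rises to a double bond, C6-C5 rises to a double bond and C3-C6 drops to a single bond.

As drawn, from left to right, this step is a ring opening of N-acyl-2-azetines to N-acyl-1-azadienes.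

That leaves some open questions. How far has N7-C5 stretched at the saddle point? Has the double bond begun to shift across the ring by then? Which end of the breaking bond takes up the electrons?

A word on terms: the bond orders are of Wiberg's kind, in the IAO basis and the charges are IAO charges, at B3LYP-D3(BJ)/def2-SVP. The optimised reactant has N7-C5 at 1.48 Å at the reactant end of the path, and the calculation locates N7-C5 at 2.06 Å at the transition state. That same structure has a bond order of 0.55 for N7-C5, and N7-C5 has covered 47% of the way to its product bond order. Around the opening ring, the saddle point carries a bond order of 1.35 for N7-C3, a bond order of 1.29 for C6-C5 and a bond order of 1.50 for C3-C6.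

Next, look at the two ends of the breaking bond. Nitrogen has -0.16 e on N7 at the reactant end of the path, set beside -0.29 e on N7 at the transition state. The carbon end has -0.13 e on C5 at the reactant end of the path, set beside -0.12 e on C5 at the transition state.

Where does this saddle point lie between the two ends? The transition state is central, and along the path the bonds change in one stage.

How high is the climb, then? Here the level is ωB97M-V/def2-TZVP//B3LYP-D3(BJ)/def2-SVP in the gas phase, the energies are given in electronic energy and a barrier is counted from the minimum at the reactant end of the path, unless something else is named. The calculation puts the step at a 36.3 kcal/mol barrier in electronic energy above the minimum at the reactant end of the path at ωB97M-V/def2-TZVP//B3LYP-D3(BJ)/def2-SVP in the gas phase. Beyond the saddle point the path runs on to the open chain, with a reaction energy of -10.1 kcal/mol in electronic energy between the minima at the two ends of the path at ωB97M-V/def2-TZVP//B3LYP-D3(BJ)/def2-SVP in the gas phase.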